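`[NH:4]=[CH2:7].C#C[NH:2][C:1]#C`

Two bonds have to be made, C7-N2 and N4-C1, and one has to be broken, N2-C1. The reactants are `[NH:4]=[CH2:7]`, in which N4 and C7 are joined by a double bond, and `C#C[NH:2][C:1]#C`, in which N2 carries two ethynyl groups, one of them through C1. In the product `C#C[NH:2][CH2:7][NH:4][C:1]#C` the methylene carbon C7 stands between the two nitrogen atoms, and the ethynyl group that was attached to N2 through C1 is now attached to N4. The C7-N4 bond drops to a single bond. In effect, the imine is inserted into the bond between N2 and its alkynyl carbon.

At the saddle point the reacting atoms N2, C1, N4 and C7 form a ring of four atoms. The saddle point and the minima on both sides were optimised at B3LYP-D3(BJ)/def2-SVP in the gas phase; every other level discussed below is a single point on those geometries.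

How high is the barrier of such a four-membered exchange, and how far does the number depend on the level at which it is evaluated? As a convention for what comes next, energies are given in electronic energy at B3LYP-D3(BJ)/def2-SVP in the gas phase, unless something else is named, and a barrier is counted from the separated molecules. For the geometry's own level the calculation gives a barrier of 49.9 kcal/mol in electronic energy above the separated molecules at B3LYP-D3(BJ)/def2-SVP in the gas phase.

What does the dispersion term contribute to this number? With the term left out, the same step has a barrier of 54.5 kcal/mol in electronic energy above the separated molecules at B3LYP/def2-SVP//B3LYP-D3(BJ)/def2-SVP in the gas phase. Stated as a difference, at B3LYP-D3(BJ)/def2-SVP, in electronic energy, the D3(BJ) dispersion term lowers the barrier, counted from the separated molecules, by 4.7 kcal/mol.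

The two remaining levels differ from the geometry's own in both respects of their names. The single points at one of them yield a barrier of 55.9 kcal/mol in electronic energy above the separated molecules at M06-2X/def2-TZVP//B3LYP-D3(BJ)/def2-SVP in the gas phase. As a shift, set against B3LYP-D3(BJ)/def2-SVP, M06-2X/def2-TZVP//B3LYP-D3(BJ)/def2-SVP raises the barrier, counted from the separated molecules, by 6.0 kcal/mol, both in electronic energy in the gas phase. The other level leads to a barrier of 54.1 kcal/mol in electronic energy above the separated molecules at ωB97M-V/def2-TZVP//B3LYP-D3(BJ)/def2-SVP in the gas phase. For this one saddle point, set against B3LYP-D3(BJ)/def2-SVP, ωB97M-V/def2-TZVP//B3LYP-D3(BJ)/def2-SVP raises the barrier, counted from the separated molecules, by 4.2 kcal/mol, both in electronic energy in the gas phase.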